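Notes to self on the ethynyl shift `C#[C:7][CH:5](N)[C:6](N)=[O:9]>>C#[C:7][O:9]/[C:6](N)=[CH:5]/N`. The forecaster could see the two drawn structures, the list of bonds that change, and the level and medium being asked about. It saw nothing of the geometry at the saddle point and nothing of the energies.

What the drawings say. In the reactant `C#[C:7][CH:5](N)[C:6](N)=[O:9]`, C5 carries an amino group, a hydrogen, the alkyne carbon C7 and the amide carbon C6. In the product `C#[C:7][O:9]/[C:6](N)=[CH:5]/N`, C7 is bonded to O9. So C7-O9 forms and C5-C7 breaks. C5-C6 rises to a double bond, and C6-O9 drops to a single bond. The reacting atoms C5, C6, O9 and C7 make a ring of four atoms at the transition state.

Now the forecast. The forecaster pictured C7 held partly by both C5 and O9 at the saddle point. It reasoned that a neutral shift of a carbon group onto oxygen should be hard, because the amide would have to give up the stabilisation that its nitrogen lends to the carbonyl group. The forecaster thought the linear alkyne could bridge and spread out partial charge, and it thought the amino group on C5 would steady positive character there as C5-C7 stretched. The forecaster argued that a strong carbon-carbon bond would be given up while the new carbon-oxygen bond would pay back only part of the cost, so it expected a barrier on the tall side. The forecaster judged that swapping an amide carbonyl for an alkynyl ether and an enamine would cost some energy. It expected the breaking bond to be clearly stretched and the forming bond to be still rather long, and its guess for the position of the transition state was central.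

Then the calculation, geometry before energy. The saddle point has C7-O9 at 1.46 Å and C5-C7 at 1.92 Å at the transition state. For what comes next, by bond order is meant the Wiberg bond order in the IAO basis, by charge the IAO charge, at B3LYP-D3(BJ)/def2-SVP on the data set's geometries. The calculation gives a C7-O9 bond order of 0.84 at the transition state and a C5-C7 bond order of 0.49. On how far each has come: C7-O9 has made 76% of its change in bond order, and C5-C7 has made 53% of its change in bond order. Put as one figure for the pair, the two forming and breaking bonds have made 64% of their change in bond order on average. The two bonds that only change order show a C5-C6 bond order of 1.19 and a C6-O9 bond order of 1.19.

Convention for the energies: energies are given in electronic energy at B3LYP-D3/TZVP in the gas phase, unless something else is named, and a barrier is counted from the reactant as the data set optimised it on its own. The energies are the RGD1 data set's own, at B3LYP-D3/TZVP; the set assigned the saddle point to this reaction with a trained classifier and reports no path followed from it at a DFT level; bond orders and charges are ours, at B3LYP-D3(BJ)/def2-SVP on the data set's geometries. The calculation gives a barrier of 85.1 kcal/mol in electronic energy at B3LYP-D3/TZVP in the gas phase (above the reactant as the data set optimised it on its own). For the two sides it gives a reaction energy of 42.1 kcal/mol in electronic energy at B3LYP-D3/TZVP in the gas phase (between the molecules of the two sides, each as the data set optimised it on its own). For the back reaction it gives a reverse barrier of 43.1 kcal/mol in electronic energy at B3LYP-D3/TZVP in the gas phase (above the product as the data set optimised it on its own).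

Verdicts, item by item. On the height: the blind forecast of 58.0 kcal/mol for the barrier in electronic energy at B3LYP-D3/TZVP in the gas phase (above the reactant as the data set optimised it on its own) came out 27.1 kcal/mol too low. On the breaking bond: the blind forecast of 2.05 Å for C5-C7 at the transition state came out 0.13 Å too long, which counts as a hit. On the forming bond: the forecast of 1.95 Å for C7-O9 came out 0.49 Å too long. On where the saddle point sits: the blind forecast that the transition state would be central does not hold: the transition state is late.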